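`Clc1ccc(/[CH:3]=[S+:1]/[O-:8])cc1.CC(=O)[C:2]#[CH:5]`

Bonds to make: C3-C2 forms and O8-C5 forms. In the same step, C3-S1 drops to a single bond and C2-C5 drops to a double bond. As drawn, nothing breaks outright, and every atom stays attached to its old neighbours.

The sulfur partner is `Clc1ccc(/[CH:3]=[S+:1]/[O-:8])cc1`. C3 holds one hydrogen and a para-chlorophenyl group, and it is double-bonded to S1. S1 carries a formal plus charge. O8 is attached to S1 alone and carries a formal minus charge. Across that starting double bond, the aryl group stands trans to O8.

The other partner is `CC(=O)[C:2]#[CH:5]`, a terminal alkyne with an acetyl group on it. C5 is the end carbon and holds the alkyne's one hydrogen. C2 is the inner carbon, and the carbonyl carbon of the acetyl group sits directly on it, with the methyl group on the far side of that carbonyl. The carbonyl itself plays no part in the bond changes on my list.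

Product: `CC(=O)[C:2]1=[CH:5][O:8][S:1][C@H:3]1c1ccc(Cl)cc1`, a neutral molecule with both formal charges gone. It has a five-membered ring, and walking around it gives S1, O8, C5, C2, C3 and back to S1. S1 now has just two neighbours, O8 and C3. C5 still holds its hydrogen, and it sits between O8 and C2, with the ring double bond running from C5 to C2. The acetyl group stays on C2, on that double bond. C3 is now a saturated ring carbon, holding its hydrogen and the para-chlorophenyl group, and it is drawn as a stereocentre of one configuration. The chlorine stays para on the aryl ring.

For this reaction's class there is a card, counted over 49 reactions that we computed ourselves; as drawn, each is a 1,3-dipolar cycloaddition of a sulfine (a thiocarbonyl oxide) to an alkyne, and each has a path that joins its two ends; all of them are computed here along the path that bonds the substituted carbon of the alkyne to the carbon end of the dipole, and vary in the group trans to the oxygen on the thiocarbonyl S-oxide's hydrogen-bearing carbon and in the group on the triple bond; this reaction, of which the same holds, is not among them. At ωB97M-V/def2-TZVP//B3LYP-D3(BJ)/def2-SVP in the gas phase, all energies are electronic; a barrier counts from the separated molecules. The card's median barrier, 16.8 kcal/mol, serves as the estimate for this reaction; eight of ten of the card's barriers lie between 14.8 kcal/mol and 23.4 kcal/mol. How far such an estimate carries, the members show: left out in turn and given the median of the others, they are missed by 2.6 kcal/mol on the mean; for 53% of them the estimate lies within two kcal/mol. Calculated, this reaction's barrier is 13.4 kcal/mol. Against the card's middle eight tenths this barrier lies under the span's lower end. The estimate came out 3.4 kcal/mol too high, a miss larger than the card's mean error of 2.6 kcal/mol. At the saddle point, C3-C2 measures 2.29 Å to 2.43 Å in eight of ten of the card's reactions; the estimate, their median, is 2.35 Å, the calculated length 2.50 Å, 0.15 Å apart; O8-C5 measures 1.92 Å to 2.09 Å in eight of ten of the card's reactions; the estimate, their median, is 2.02 Å, the calculated length 1.86 Å, 0.16 Å apart. Of the two forming bonds, estimate and calculation have the same one as the longer: C3-C2. As judged by how far its bonds have changed, the saddle point is early.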